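On the board we have a cyclobutanone: a four-membered carbon ring with a ketone carbonyl, a methylene group, a carbon that carries a hydroxyl and a methyl group, and a carbon that carries two methyl groups. The whole reaction is `C[C:2]1(O)[CH2:1][C:3](=O)[C:5]1(C)C>>C[C:2](O)=[C:5](C)C.O=[C:3]=[CH2:1]`. The ring comes apart into an enol and ketene: C2-C1 breaks and C5-C3 breaks. We keep in mind that at the product end of the path the product molecules lie side by side in one complex.

In e, and in the order reactant end of the path, transition state, product end, the labelled atoms bear these IAO charges, at B3LYP-D3(BJ)/def2-SVP: C2 0.23, 0.33, 0.17; C5 -0.02, -0.02, -0.03; C3 0.38, 0.30, 0.43; C1 -0.34, -0.45, -0.53. C2 is the ring carbon with the hydroxyl and the methyl group, and it sits between the methylene group and the dimethyl carbon. For this atom the calculation finds that C2 is more positive at the transition state than at either end of the path: by 0.10 e than at the reactant end, by 0.16 e than at the product end.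

Bond by bond, the Wiberg order (IAO basis, at B3LYP-D3(BJ)/def2-SVP) at the reactant end of the path, the transition state, the product end: C2-C1 0.95, 0.25, 0.00; C5-C3 0.93, 0.71, 0.01; C2-C5 0.92, 1.11, 1.75; C1-C3 0.96, 1.44, 1.76. C2-C1 joins the hydroxyl carbon to the methylene group, and C5-C3 joins the dimethyl carbon to the carbonyl carbon. We read from the computed orders that of the bonds that form or break, C2-C1, which breaks, has come furthest at the transition state, 74% of its change in bond order, and C5-C3, which breaks, least, 23%. A synchronicity of 1 would mean that the bonds that form or break (C2-C1 and C5-C3) have all gone through the same share of their change in bond order at the transition state; it is 0.48, and the bonds that only change their order are not counted in it.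

Two of the changing bonds end at C2, one to the methylene group of the ring and one to the dimethyl carbon, its partner in the enol double bond. Reactant end of the path, transition state, product end: in that order, the sum of the Wiberg orders of the changing bonds that end at one atom: C2 (C2-C1 and C2-C5): 1.87, 1.36, 1.75, the transition state's the lowest of the three. Lowest at the transition state, by 0.10 or more against both ends, in 84, neither lowest nor highest by that much in 15, highest in 1: that is how the sum of the orders of an atom's changing bonds stands in every 100 labelled carbon and hydrogen atoms, in the steps computed for this set as this one was, that have two or more such bonds and are more positive at the transition state than at either end of the path; C2 is among the 84 with the lowest sum at the transition state.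

For the opening of the ring at the four reacting atoms into enol and ketene, the computed path has a barrier of 42.8 kcal/mol in electronic energy above the minimum at the reactant end of the path at ωB97M-V/def2-TZVP//B3LYP-D3(BJ)/def2-SVP in the gas phase.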